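On seeing `CCC[C:5]1=[CH:10][CH2:11][C:9](C)=[CH:7][CH2:3]1>>CCC[c:5]1[cH:10][cH:11][c:9](C)[cH:7][cH:3]1.[H][H]`, the forecaster thought of two hydrogens passing to one another in a single step. The step drawn here, read from left to right, is a loss of dihydrogen from a cyclohexa-1,4-diene to an arene. The hydrogens that leave are H3 on C3 and H11 on C11, and the drawing shows the propyl group on C5 and the methyl group on C9. What has to be known about those two groups? The forecaster reasoned that groups on carbons that lose no hydrogen would matter little. And what would the step cost? It reasoned that two carbon-hydrogen bonds, which it mistook for strong ones although they are doubly allylic and weaker than most such bonds, would have to be largely broken while the hydrogen-hydrogen bond would be only partly formed. The forecaster thought that the ring would not yet enjoy the full reward of becoming an arene. The forecaster inferred its barrier from those costs. What shape should the saddle point take? The forecaster pictured a symmetric transition state. Both carbon-hydrogen bonds should be strongly stretched, and the forming hydrogen-hydrogen bond should already be short. The forecaster judged that bond breaking would be advanced while the ring would still fall short of an arene. It concluded that the transition state would be central.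

Does the saddle point carry the motion drawn? The optimised structure has a single imaginary frequency of 1436i cm-1. Of the stretching of the three forming and breaking bonds in the imaginary mode, H11-H3 makes up 47%, and of the stretching of the three forming and breaking bonds in the imaginary mode, H11-C11 makes up 26%. Now each hydrogen in turn, with the question of how long its bond to carbon becomes. The path opens with H11-C11 at 1.11 Å at the reactant end of the path. The saddle point has H11-C11 at 1.50 Å at the transition state. The forecast of 1.42 Å for H11-C11 was 0.08 Å too short, which counts as a hit. C3-H3 is the bond to check next. Its two values are C3-H3 at 1.11 Å at the reactant end of the path and C3-H3 at 1.51 Å at the transition state. H11-C11 at the transition state, 1.50 Å, and C3-H3, 1.51 Å, are about the same. What of the distance between the hydrogens? In the calculation the saddle point has H11-H3 at 1.03 Å at the transition state. The forecast of 0.98 Å for H11-H3 was 0.05 Å too short, which counts as a hit. The path ends with H11-H3 at 0.76 Å at the product end of the path.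

A term needs fixing now: by bond order is meant the Wiberg bond order in the IAO basis, by charge the IAO charge, at B3LYP-D3(BJ)/def2-SVP. How far have the three bonds come? The computed saddle point has H11-H3 with a bond order of 0.43 at the transition state, H11-C11 with a bond order of 0.46 and C3-H3 with a bond order of 0.46. Two ring bonds belong beside them: the structure has C10-C5 with a bond order of 1.66 and C11-C10 with a bond order of 1.20. Is the change even across the three? The computed value is a synchronicity of 0.95 at the transition state, and along the path H11-C11 and C3-H3 change together. H11-H3 stands at 43% of its change in bond order at the transition state, and H11-C11 stands at 51% of its change in bond order. H11-C11 and C3-H3 are about equally far along at the transition state. The three forming and breaking bonds have made 48% of their change in bond order on average at the transition state, and the blind forecast that the transition state would be central holds: the saddle point is central.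

That leaves the energies. What follows is free energy (harmonic, 1 M) at ωB97X-D/def2-SVP on geometries from B3LYP-D3(BJ)/def2-SVP in the gas phase wherever nothing else is named, with each barrier counted from the reactant at its lowest located minimum. The whole step comes with a reaction energy of -8.6 kcal/mol in free energy (harmonic, 1 M) between the separate, relaxed molecules of the two sides at ωB97X-D/def2-SVP//B3LYP-D3(BJ)/def2-SVP in the gas phase. Does the surrounding medium move the climb? Going from the gas phase to the SMD (solvation model based on density) continuum model of acetonitrile at B3LYP-D3(BJ)/def2-SVP, in electronic energy, moves the barrier, counted from the reactant at its lowest located minimum, by 0.1 kcal/mol, which counts as about the same. Then the height itself, the one question still open. On the geometries optimised at B3LYP-D3(BJ)/def2-SVP, the saddle point's and those of the minima on both sides, the barrier in free energy (harmonic, 1 M) above the reactant at its lowest located minimum in the gas phase comes to 42.5 kcal/mol at B3LYP-D3(BJ)/def2-SVP, 43.0 kcal/mol at B3LYP-D3(BJ)/def2-TZVP, 42.5 kcal/mol at PBE0-D3(BJ)/def2-TZVP, 47.9 kcal/mol at ωB97X-D/6-311+G(d,p) and 47.4 kcal/mol at ωB97X-D/def2-SVP. The blind forecast of 46.0 kcal/mol for the barrier in free energy (harmonic, 1 M) above the reactant at its lowest located minimum at ωB97X-D/def2-SVP//B3LYP-D3(BJ)/def2-SVP in the gas phase was 1.4 kcal/mol too low, which counts as a hit.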